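`[CH2:8]=[S+:7][O-:9].C/[CH:6]=[CH:1]\c1cccnc1>>C[C@H:6]1[O:9][S:7][CH2:8][C@H:1]1c1cccnc1`

`[CH2:8]=[S+:7][O-:9].C/[CH:6]=[CH:1]\CO>>C[C@@H:6]1[O:9][S:7][CH2:8][C@@H:1]1CO`

As drawn, from left to right, either reaction is a 1,3-dipolar cycloaddition of a sulfine (a thiocarbonyl oxide) to an alkene.

One thing differs between the two drawings: the group on C1, a 3-pyridyl ring in the 3-pyridyl member and a hydroxymethyl group in the hydroxymethyl member. The sulfine is the same small molecule in each case. C8 is a methylene end double-bonded to S7, and S7 carries O9 by a single bond, with the formal positive charge on S7 and the negative one on O9. The alkene partner has its double bond between C1 and C6, and C6 bears a methyl group. Two bonds form: C8-C1 and O9-C6. Nothing breaks outright as drawn; C8-S7 drops to a single bond, and C1-C6 drops to a single bond. The varied group sits directly on C1, an alkene carbon that takes a new bond. The 3-pyridyl group is joined through a ring carbon, with one ring carbon between that atom and the ring nitrogen. The hydroxymethyl group is joined through its methylene carbon, which holds the hydroxyl. Each product is an uncharged saturated five-membered ring running O9, S7, C8, C1, C6, with the methyl on C6 and the varied group on C1.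

Both levels use one set of geometries, optimised at B3LYP-D3(BJ)/def2-SVP; at 1.0 kcal/mol or less a gap counts as too close to call; the barriers are given in electronic energy, in the gas phase; either member's barrier starts from the separated molecules.

At B3LYP/def2-SVP, the 3-pyridyl member has a barrier of 18.1 kcal/mol and the hydroxymethyl member one of 15.4 kcal/mol, a gap of 2.7 kcal/mol with the hydroxymethyl member as the lower.

At B3LYP-D3(BJ)/def2-SVP one finds a barrier of 8.9 kcal/mol for the 3-pyridyl member and of 7.3 kcal/mol for the hydroxymethyl member; the hydroxymethyl member's is the lower by 1.6 kcal/mol.

Going from B3LYP/def2-SVP to B3LYP-D3(BJ)/def2-SVP, the barrier of the 3-pyridyl member moves by -9.2 kcal/mol, that of the hydroxymethyl member by -8.1 kcal/mol; the gap, the hydroxymethyl member's barrier less the 3-pyridyl member's, goes from -2.7 kcal/mol to -1.6 kcal/mol: a move of 1.1 kcal/mol.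

With 450 pairs of 356 reactions of this class counted, barriers move by 10.1 kcal/mol in the median, gaps by 0.6 kcal/mol, each taken without its sign; in eight of ten pairs the gap moves by 1.1 kcal/mol at most; 294 of the pairs have a gap that is called at B3LYP/def2-SVP: at B3LYP-D3(BJ)/def2-SVP the order is kept in 256 of these, turned round in none and too close to call in 38; this pair is one of those counted.

As for a further pair of this class, take the gap at B3LYP/def2-SVP as the estimate of the gap at B3LYP-D3(BJ)/def2-SVP, usually to within 1.1 kcal/mol; against a gap's 0.6 kcal/mol, a barrier's own median move is 10.1 kcal/mol: twice as much or more; none of these numbers says how accurate either level is.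

The gap of this pair moves by 1.1 kcal/mol, which lies within the 1.1 kcal/mol that covers eight cases of ten; the order of the two holds, with the hydroxymethyl member the lower at B3LYP/def2-SVP as at B3LYP-D3(BJ)/def2-SVP.

How often such an estimate holds was counted on some computed cases of the class; for further cases it may hold less often.

Oxidised sulfur needs a larger basis than def2-SVP. B3LYP-D3(BJ)/def2-SVP puts the barriers too low: on the same geometries ωB97M-V/def2-TZVP gives 19.9 kcal/mol for the 3-pyridyl member and 16.8 kcal/mol for the hydroxymethyl member.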